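I start with the groups on the reacting atoms in `COC(=O)[N:3]=[N+:2]=[N-:5].C/[CH:7]=[CH:8]/C=O>>COC(=O)[N:3]1[N:2]=[N:5][C@H:7](C)[C@H:8]1C=O`. N3 carries the methoxycarbonyl group. C7 carries a methyl group and C8 carries the aldehyde group. As drawn, from left to right, this step is a 1,3-dipolar cycloaddition of an azide to an alkene. N3-C8 forms and N5-C7 forms. The ring in the product holds five atoms.

Now I ask how hard this should be. The forecaster reasoned that the methoxycarbonyl group and the aldehyde group would lower the frontier orbitals of their partners. It reasoned that the orbital match would then be modest. That should leave the barrier above that of a simple alkyl azide with a plain alkene. The forecaster expected the s-cis aldehyde to add a further penalty.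

The reaction energy comes into the same reckoning. The forecaster argued that trading two pi bonds for two new sigma bonds would release energy. It expected a cost from the lost conjugation of the aldehyde and the lost cumulated stabilization of the azide. The forecaster thought that the methyl and formyl groups on the new ring would cost something as well.

I need a height now. Energies are given in electronic energy at ωB97M-V/def2-TZVP//B3LYP-D3(BJ)/def2-SVP in the gas phase and a barrier is counted from the separated molecules, unless something else is named. The calculation finds a 23.4 kcal/mol barrier above the separated molecules, in electronic energy at ωB97M-V/def2-TZVP//B3LYP-D3(BJ)/def2-SVP in the gas phase. The blind forecast of 26.0 kcal/mol for the barrier in electronic energy above the separated molecules at ωB97M-V/def2-TZVP//B3LYP-D3(BJ)/def2-SVP in the gas phase turned out 2.6 kcal/mol too high.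

I go through the kinds of energy one at a time. Zero-point energy comes first, and I read a 24.5 kcal/mol barrier above the separated molecules, in electronic energy with zero-point energy at ωB97M-V/def2-TZVP//B3LYP-D3(BJ)/def2-SVP in the gas phase. The enthalpy of activation is the difference in enthalpy between the saddle point and the separated molecules. For that kind I get a 24.0 kcal/mol barrier above the separated molecules, in enthalpy at ωB97M-V/def2-TZVP//B3LYP-D3(BJ)/def2-SVP in the gas phase. Free energy is next, and I note a 36.6 kcal/mol barrier above the separated molecules, in free energy (harmonic, 1 atm) at ωB97M-V/def2-TZVP//B3LYP-D3(BJ)/def2-SVP in the gas phase. Treating the low modes after Grimme brings a 37.6 kcal/mol barrier above the separated molecules, in free energy (low modes after Grimme, 1 atm) at ωB97M-V/def2-TZVP//B3LYP-D3(BJ)/def2-SVP in the gas phase. The other standard state brings a 34.7 kcal/mol barrier above the separated molecules, in free energy (harmonic, 1 M) at ωB97M-V/def2-TZVP//B3LYP-D3(BJ)/def2-SVP in the gas phase. Keeping the low modes after Grimme in that standard state, I land on a 35.7 kcal/mol barrier above the separated molecules, in free energy (low modes after Grimme, 1 M) at ωB97M-V/def2-TZVP//B3LYP-D3(BJ)/def2-SVP in the gas phase.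

The geometries stay, and I change the level. The barrier in electronic energy above the separated molecules in the gas phase, always with the saddle point and the minima on both sides as optimised at B3LYP-D3(BJ)/def2-SVP, comes to 15.9 kcal/mol at B3LYP-D3(BJ)/def2-SVP, 20.0 kcal/mol at M06-2X/6-31G(d), 26.0 kcal/mol at M06-2X/def2-TZVP, 15.9 kcal/mol at PBE0-D3(BJ)/def2-SVP and 23.4 kcal/mol at ωB97M-V/def2-TZVP. I want each shift on its own. Going from B3LYP-D3(BJ)/def2-SVP to M06-2X/6-31G(d)//B3LYP-D3(BJ)/def2-SVP, in electronic energy in the gas phase, raises the barrier, counted from the separated molecules, by 4.1 kcal/mol. With the other basis set, going from B3LYP-D3(BJ)/def2-SVP to M06-2X/def2-TZVP//B3LYP-D3(BJ)/def2-SVP, in electronic energy in the gas phase, raises the barrier, counted from the separated molecules, by 10.1 kcal/mol. I check the remaining level as well, and going from B3LYP-D3(BJ)/def2-SVP to PBE0-D3(BJ)/def2-SVP//B3LYP-D3(BJ)/def2-SVP, in electronic energy in the gas phase, moves the barrier, counted from the separated molecules, by 0.0 kcal/mol: the two values count as about the same.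

Now I go to where the step leads. The path ends with a reaction energy that comes to -24.0 kcal/mol between the minima at the two ends of the path, in electronic energy at ωB97M-V/def2-TZVP//B3LYP-D3(BJ)/def2-SVP in the gas phase. I also note a reaction energy that comes to -18.0 kcal/mol between the minima at the two ends of the path, in electronic energy at B3LYP-D3(BJ)/def2-SVP in the gas phase. I then take a reaction energy that comes to -27.1 kcal/mol between the separate, relaxed molecules of the two sides, in electronic energy at ωB97M-V/def2-TZVP//B3LYP-D3(BJ)/def2-SVP in the gas phase. The blind forecast of -22.0 kcal/mol for the reaction energy in electronic energy between the separate, relaxed molecules of the two sides at ωB97M-V/def2-TZVP//B3LYP-D3(BJ)/def2-SVP in the gas phase turned out 5.1 kcal/mol too high.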